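On seeing the two structures, the forecaster pictured a ring closure in which a chain of four carbons meets a carbon-carbon double bond. The drawn reaction is `Br/[CH:8]=[CH:5]/[CH:2]=[CH2:4].COC(=O)[C:9](F)=[CH2:1]>>COC(=O)[C@@:9]1(F)[CH2:4][CH:2]=[CH:5][C@@H:8](Br)[CH2:1]1`. In it, partner A is `[CH2:4]=[CH:2]/[CH:5]=[CH:8]/Br`, which bears C2, C4, C5 and C8, and partner B is `[CH2:1]=[C:9](F)C(=O)OC`, which bears C1 and C9. The chain of partner A runs from C8, which carries the bromine, through C5 and C2 to the methylene end C4. In partner B, C9 carries both the fluorine and the ester group, while C1 is a plain methylene carbon. Two new bonds appear in the product, C4-C9 and C8-C1, and they close a ring of six carbons. In the drawn product the bond C2-C5 rises to a double bond, and each of C4-C2, C5-C8 and C9-C1 drops to a single bond.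

The forecaster reasoned that the ester group on C9 polarises the double bond of partner B. It reasoned that the end of the chain would therefore reach the unsubstituted carbon C1 more readily than C9. The bond C8-C1 was accordingly expected to be the shorter of the two at the saddle point, and C4-C9 was expected to be noticeably longer. The forecaster thought that C9, on its way to bearing four non-hydrogen neighbours, and the bromine on C8 would both push in that same direction. On the barrier, the forecaster argued that the bromine ends up next to the methylene carbon of partner B and not next to the ester-bearing carbon. It judged that this pairing of substituents should be the electronically poorer one, so that the barrier should lie a little above that of the other orientation. The forecaster still expected a value in the ordinary range for such a pair of reactants. The forecaster assumed a strong release of energy on ring closure, so the saddle point should come early, with both new bonds still long.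

The calculated path comes next, beginning with its geometry. The reacting atoms form a ring of six atoms at the saddle point, in an endo arrangement with the chain of partner A s-cis, and the path has a single stage. At the carbon that bears fluorine and ester, the optimised structure has a C4-C9 distance of 2.36 Å at the transition state, against a C4-C9 distance of 1.53 Å at the product end of the path. For this contact, the blind forecast of 2.45 Å for C4-C9 at the transition state came out 0.09 Å too long, which counts as a hit. At the bromine-bearing end the same structure shows a C8-C1 distance of 2.14 Å, which compares with a C8-C1 distance of 1.52 Å at the product end of the path. The blind forecast of 2.15 Å for C8-C1 at the transition state came out 0.01 Å too long, which counts as a hit.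

Lengths alone leave open how much bonding each contact already holds. For what follows, by bond order is meant the Wiberg bond order in the IAO basis, by charge the IAO charge, at B3LYP-D3(BJ)/def2-SVP. Between the two partners, the bond order of C4-C9 at the transition state, 0.27, is smaller than that of C8-C1, 0.42. Inside partner A the calculation finds a C4-C2 bond order of 1.55 at the transition state, a C2-C5 bond order of 1.37 and a C5-C8 bond order of 1.45. The double bond of partner B stands at a C9-C1 bond order of 1.44. Expressed as progress, the two forming bonds have made 34% of their change in bond order on average. On the position of the saddle point along the path, the blind forecast that the transition state would be early holds: the saddle point is early.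

The energies remain. Throughout, the level is ωB97M-V/def2-TZVP//B3LYP-D3(BJ)/def2-SVP in the gas phase and the energies are given in electronic energy, unless something else is named; a barrier is counted from the separated molecules. Ring closure comes with a reaction energy in electronic energy between the separate, relaxed molecules of the two sides at ωB97M-V/def2-TZVP//B3LYP-D3(BJ)/def2-SVP in the gas phase that comes to -50.3 kcal/mol. At the level of the geometry the barrier can be taken apart: the 19.2 kcal/mol of electronic energy to distort partner A, the 9.5 kcal/mol of electronic energy to distort partner B and the electronic interaction energy of -16.6 kcal/mol between them add up to the barrier of 12.1 kcal/mol in electronic energy above the separated molecules at B3LYP-D3(BJ)/def2-SVP in the gas phase. The refined single-point energy yields a 19.0 kcal/mol barrier in electronic energy above the separated molecules at ωB97M-V/def2-TZVP//B3LYP-D3(BJ)/def2-SVP in the gas phase. Regarding this height, the blind forecast of 19.5 kcal/mol for the barrier in electronic energy above the separated molecules at ωB97M-V/def2-TZVP//B3LYP-D3(BJ)/def2-SVP in the gas phase came out 0.5 kcal/mol too high, which counts as a hit.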